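Look first at the ring of five atoms in which the bonds change, as it stands in the methoxymethyl member: `C=C[C:7]#[N+:5][O-:3].COC[CH:1]=[S:2]>>C=C[C:7]1=[N:5][O:3][C@H:1](COC)[S:2]1`. Walk round that ring on the product side and you meet C7, N5, O3, C1 and S2, and then C7 again. Three of those atoms, C7, N5 and O3, arrive as one chain in the nitrile oxide `C=C[C:7]#[N+:5][O-:3]`, with a vinyl group hanging on C7. The other two, C1 and S2, arrive as the double bond of the thioaldehyde `COC[CH:1]=[S:2]`. Two bonds form: C7-S2 and O3-C1. Each end of the chain picks up one atom of the double bond, sulfur on carbon at one end and carbon on oxygen at the other. The triple bond C7-N5 drops to a double bond. S2-C1 drops to a single bond. The plus charge drawn on N5 and the minus charge drawn on O3 are gone from the product, and the vinyl group comes through as drawn.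

Anyone planning to make this ring has a short list of questions. How high is the climb from the two starting molecules? Does the group on C1 change that climb, and does anything else change from partner to partner along with it? How far have the two new bonds come at the top?

One position varies, the group on C1, and the nitrile oxide stays the same throughout. Besides the methoxymethyl member, the set holds the ethyl member with `CC[CH:1]=[S:2]`, the hydrogen member with `[CH2:1]=[S:2]` and the methyl member with `C[CH:1]=[S:2]`. The varied group stands directly on C1, one of the two atoms that take on a new bond to the chain, and it stays on that atom in the product ring. The atoms C7, N5, O3 and S2 carry nothing that varies. As drawn, the four sort into two sets. In the hydrogen member C1 bears two hydrogens, and in the product it is a plain ring methylene. In the methyl, ethyl and methoxymethyl members C1 bears one hydrogen and one carbon chain, and in the product it is a stereocentre. Within that second set, the methyl group stops at its first carbon, the ethyl group goes on to a second carbon, and the methoxymethyl group goes on to an oxygen and then a methyl. That oxygen is the one heteroatom in any of the varied groups. All four members close the same ring of five reacting atoms at the transition state, with the same two new bonds.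

Now to the energies, and one convention for all of them: unless something else is named, an energy here is an electronic energy at ωB97M-V/def2-TZVP on geometries from B3LYP-D3(BJ)/def2-SVP in the gas phase, and a barrier is counted from the separated molecules. What does the climb come to for each partner? In rising order of the barrier in electronic energy above the separated molecules at ωB97M-V/def2-TZVP//B3LYP-D3(BJ)/def2-SVP in the gas phase: the hydrogen member, 1.0 kcal/mol; the methoxymethyl member, 2.1 kcal/mol, and the ethyl member, 2.4 kcal/mol, and the methyl member, 2.5 kcal/mol, about the same. What separates the four is a range of 1.5 kcal/mol between the lowest and the highest value of the barrier in electronic energy above the separated molecules at ωB97M-V/def2-TZVP//B3LYP-D3(BJ)/def2-SVP in the gas phase in the series.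

With the barriers on the table, take the other quantities one at a time. Start with the energy of closing the ring: does it change from partner to partner? The calculation has a reaction energy for the methoxymethyl member of -50.9 kcal/mol in electronic energy between the separate, relaxed molecules of the two sides at ωB97M-V/def2-TZVP//B3LYP-D3(BJ)/def2-SVP in the gas phase. Next comes a reaction energy for the ethyl member of -50.5 kcal/mol in electronic energy between the separate, relaxed molecules of the two sides at ωB97M-V/def2-TZVP//B3LYP-D3(BJ)/def2-SVP in the gas phase. Beside these stands a reaction energy for the hydrogen member of -51.1 kcal/mol in electronic energy between the separate, relaxed molecules of the two sides at ωB97M-V/def2-TZVP//B3LYP-D3(BJ)/def2-SVP in the gas phase. The remaining partner gives a reaction energy for the methyl member of -49.8 kcal/mol in electronic energy between the separate, relaxed molecules of the two sides at ωB97M-V/def2-TZVP//B3LYP-D3(BJ)/def2-SVP in the gas phase.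

Now the geometry at the top of the climb. Two bonds are forming there, C7-S2 at one end of the chain and O3-C1 at the other, and C1 is the atom that carries the varied group. How long are those two contacts in each partner, and does the contact at C1 change with the group it carries? The optimised structures have lengths of 2.48 Å for C7-S2 and 2.32 Å for O3-C1 at the transition state of the methoxymethyl member, and lengths of 2.48 Å for C7-S2 and 2.33 Å for O3-C1 at the transition state of the ethyl member. For the other two partners, the calculation finds lengths of 2.51 Å for C7-S2 and 2.27 Å for O3-C1 at the transition state of the hydrogen member, and lengths of 2.48 Å for C7-S2 and 2.30 Å for O3-C1 at the transition state of the methyl member.

A distance says where the atoms stand, and a bond order says how much bond has built up there. For that next measure, by bond order is meant the Wiberg bond order in the IAO basis, at B3LYP-D3(BJ)/def2-SVP. How much of each new bond is in place at the top of the climb? C7-S2 has covered 25% of the way to its product bond order at the transition state of the methoxymethyl member, and O3-C1 has covered 23% of the way to its product bond order. By the calculation's reckoning, C7-S2 and O3-C1 are about equally far along at the transition state of the methoxymethyl member. Then C7-S2 has covered 25% of the way to its product bond order at the transition state of the ethyl member, and O3-C1 has covered 22% of the way to its product bond order. The same pair of bonds reads differently again in the next partner: C7-S2 has covered 23% of the way to its product bond order at the transition state of the hydrogen member, and O3-C1 has covered 23% of the way to its product bond order. Here too, C7-S2 and O3-C1 are about equally far along at the transition state of the hydrogen member. The remaining partner gives this pair: C7-S2 has covered 25% of the way to its product bond order at the transition state of the methyl member, and O3-C1 has covered 23% of the way to its product bond order.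

Does the top of the climb stand close to the starting molecules or close to the finished ring? The transition state is early in all four members.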